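`C=[CH:2]/[C:7]([OH:4])=[CH:9]/N`

Before any energy is quoted, what has to happen to the bonds? C9-C2 forms and C7-C2 breaks. Read off the drawn structures, `C=[CH:2]/[C:7]([OH:4])=[CH:9]/N` carries its vinyl group, through C2, on C7, the carbon that also bears the hydroxyl oxygen O4. In `[H]/[O+:4]=[C-:7]/[CH:9](N)[CH:2]=C` the same vinyl group stands on C9, the carbon that bears the amino group. The vinyl group has moved from one carbon to its neighbour. The C7-C9 bond, drawn double in the reactant, drops to a single bond. The C7-O4 bond, drawn single in the reactant, rises to a double bond, and the product is drawn with a positive formal charge on O4 and a negative one on C7. The whole step is `C=[CH:2]/[C:7]([OH:4])=[CH:9]/N>>[H]/[O+:4]=[C-:7]/[CH:9](N)[CH:2]=C`.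

What does the saddle point look like? Of the four labelled atoms, C2, C7 and C9 form a three-membered ring there, and the C7-O4 bond, which also changes, lies outside that ring.

Where do the geometries come from? The saddle point and the minima on both sides of it were optimised at B3LYP-D3(BJ)/def2-SVP in the gas phase; every other level is a single point on those structures. A sceptic then has questions. How high is the barrier at the level of the geometries? What does going to each of the other levels do to that number, and in which direction? Does the reaction energy depend on the level too?

A convention is needed before any of this can be answered: energies are given in electronic energy at B3LYP-D3(BJ)/def2-SVP in the gas phase, unless something else is named, and a barrier is counted from the minimum at the reactant end of the path.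

Take the shifts one level after another, starting with the level that keeps the basis set of the geometries. In electronic energy in the gas phase, the change from B3LYP-D3(BJ)/def2-SVP to B3LYP/def2-SVP//B3LYP-D3(BJ)/def2-SVP moves the barrier, counted from the minimum at the reactant end of the path, by 0.2 kcal/mol, which counts as about the same. Next comes the first of the two levels with the other basis set. In electronic energy in the gas phase, the change from B3LYP-D3(BJ)/def2-SVP to M06-2X/def2-TZVP//B3LYP-D3(BJ)/def2-SVP lowers the barrier, counted from the minimum at the reactant end of the path, by 2.5 kcal/mol. Then the remaining level. In electronic energy in the gas phase, the change from B3LYP-D3(BJ)/def2-SVP to ωB97M-V/def2-TZVP//B3LYP-D3(BJ)/def2-SVP lowers the barrier, counted from the minimum at the reactant end of the path, by 3.4 kcal/mol.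

What are the barriers themselves, in the same order? In the calculation, the barrier in electronic energy above the minimum at the reactant end of the path in the gas phase, always with the saddle point and the minima on both sides as optimised at B3LYP-D3(BJ)/def2-SVP, comes to 66.5 kcal/mol at B3LYP-D3(BJ)/def2-SVP, 66.3 kcal/mol at B3LYP/def2-SVP, 64.0 kcal/mol at M06-2X/def2-TZVP and 63.1 kcal/mol at ωB97M-V/def2-TZVP.

And what separates the two ends of the path? At the level of the geometries the calculation finds a 54.5 kcal/mol reaction energy in electronic energy between the minima at the two ends of the path at B3LYP-D3(BJ)/def2-SVP in the gas phase. The first single point yields a 54.5 kcal/mol reaction energy in electronic energy between the minima at the two ends of the path at B3LYP/def2-SVP//B3LYP-D3(BJ)/def2-SVP in the gas phase. The next level has a 51.5 kcal/mol reaction energy in electronic energy between the minima at the two ends of the path at M06-2X/def2-TZVP//B3LYP-D3(BJ)/def2-SVP in the gas phase. The remaining level comes out with a 48.1 kcal/mol reaction energy in electronic energy between the minima at the two ends of the path at ωB97M-V/def2-TZVP//B3LYP-D3(BJ)/def2-SVP in the gas phase.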